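Let us begin with what the forecaster has on the board and what it lacks. It has the drawn reactant `[H]/N=[C:8](\[NH2:6])[CH2:5][C:7](=C)CC`, the two drawn products `N=[C:8]=[CH2:5]` and `C=[C:7](CC)[NH2:6]`, and the list of bonds that change. It has no geometry, no energy and no bond order from any calculation.

We read the drawing ourselves. C8 carries the amino nitrogen N6 and the methylene carbon C5. C5 is joined to C7, and C7 bears an exocyclic methylene group and an ethyl group. In this step C7-N6 forms, C5-C7 breaks and C8-N6 breaks. The reacting atoms C5, C7, N6 and C8 make a ring of four atoms at the transition state.

Now the reasoning from the structures alone. The forecaster pictured an exchange of sigma bonds around that small closed loop. It reasoned that such a loop gives poor orbital overlap, so the barrier should stand above those of allowed pericyclic steps through larger rings. The forecaster thought that the groups around the ring would help little. It reasoned that the conjugation of the starting amidine would be given up, and that the conjugation of nitrogen with the alkene in the product would repay only part of it. For the geometry, the forecaster judged the breaking carbon-carbon bond to be the weaker of the two scissions and expected it to be stretched a long way. It thought that the breaking carbon-nitrogen bond, with some double-bond character in the reactant, would trail the other and be stretched by a smaller amount. With both bonds partly broken and the new bond partly made, the forecaster concluded that the transition state would be central.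

We turn to the optimised structures, and we start with the carbon-carbon scission. The reactant minimum has C5-C7 measuring 1.51 Å at the reactant end of the path. At the saddle point we find C5-C7 measuring 1.91 Å at the transition state. For this distance, the forecast of 2.20 Å for C5-C7 came out 0.29 Å too long.

Next comes the carbon-nitrogen scission. The calculation starts from C8-N6 measuring 1.38 Å at the reactant end of the path. The saddle point then shows C8-N6 measuring 1.53 Å at the transition state. The forecast of 1.90 Å for C8-N6 came out 0.37 Å too long.

The new bond completes the ring, with C7-N6 measuring 1.59 Å and C7-N6 measuring 1.39 Å at the product end of the path. The saddle point carries a single imaginary frequency of 514i cm-1, and of the stretching of the three forming and breaking bonds in the imaginary mode, C5-C7 makes up 75%.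

How far has each bond come? One convention before we write anything down: bond orders are Wiberg bond orders in the IAO basis and charges are IAO charges, at B3LYP-D3(BJ)/def2-SVP. On that scale C7-N6 has made 66% of its change in bond order at the transition state, and C5-C7 has made 43% of its change in bond order. For the third bond, C8-N6 has made 29% of its change in bond order. We also note that on average the three forming and breaking bonds stand at 46% of their change in bond order. On where the saddle point lies along the path, the blind forecast that the transition state would be central holds: this is a central transition state.

What remains is the height of the climb. Here is the convention for energies: the level is ωB97M-V/def2-TZVP//B3LYP-D3(BJ)/def2-SVP in the gas phase and the energies are given in electronic energy, unless something else is named; a barrier is counted from the minimum at the reactant end of the path. For the products, the computed path ends at a 34.1 kcal/mol reaction energy in electronic energy between the minima at the two ends of the path at ωB97M-V/def2-TZVP//B3LYP-D3(BJ)/def2-SVP in the gas phase. For the four-membered ring itself the calculation gives a barrier in electronic energy above the minimum at the reactant end of the path at ωB97M-V/def2-TZVP//B3LYP-D3(BJ)/def2-SVP in the gas phase that comes to 93.3 kcal/mol. As to that height, the blind forecast of 68.0 kcal/mol for the barrier in electronic energy above the minimum at the reactant end of the path at ωB97M-V/def2-TZVP//B3LYP-D3(BJ)/def2-SVP in the gas phase came out 25.3 kcal/mol too low.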